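In `C[C:3]#[N+:5][N-:2]/[CH:4]=[N:6]/C1OCCO1>>C[c:3]1[n:5][n:2][cH:4][n:6]1C1OCCO1`, one bond has to be made, C3-N6, and the drawing marks none that has to break. As drawn, from left to right, this step is a ring closure of an N-imidoyl nitrile imine to a 4H-1,2,4-triazole. C3 is the carbon of the C3-N5 triple bond and carries a methyl group. N6 is the imine nitrogen, double-bonded to C4, and carries the acetal carbon of a dioxolane ring. The reactant holds a formal positive charge on N5 and a formal negative charge on N2, and the product as drawn holds neither. The new ring of the product is five-membered, with three nitrogen atoms and two carbon atoms. Besides the new bond, this ring takes in C3-N5, N2-C4 and C4-N6, each of them already present in the open chain. How close do C3 and N6 stand at the saddle point? How far has the new bond come there, and what has become of the bonds of the chain? How high is the barrier, and where does the step end?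

The optimised transition state has a C3-N6 distance of 2.46 Å at the transition state, and the product end of the path has a C3-N6 distance of 1.38 Å at the product end of the path. The bond orders are of Wiberg's kind, in the IAO basis and the charges are IAO charges, at B3LYP-D3(BJ)/def2-SVP. The saddle point shows a C3-N6 bond order of 0.17 at the transition state, and C3-N6 has made 10% of its change in bond order. Within the chain, the same structure holds a C3-N5 bond order of 2.30, a C4-N6 bond order of 1.67 and an N2-C4 bond order of 1.24. This is an early transition state, and along the path the bonds change in one stage.

The charges of the two joining atoms come next. The calculation places 0.10 e on C3 at the reactant end of the path and 0.17 e on C3 at the transition state. At the other end of the new bond it places -0.40 e on N6 at the reactant end of the path and -0.40 e on N6 at the transition state.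

How high is the climb to this saddle point? What follows is free energy (low modes after Grimme, 1 M) at M06-2X/def2-TZVP on geometries from B3LYP-D3(BJ)/def2-SVP in the gas phase, with each barrier counted from the minimum at the reactant end of the path, wherever nothing else is named. In the calculation, on the geometries optimised at B3LYP-D3(BJ)/def2-SVP, the saddle point's and those of the minima on both sides, the barrier in free energy (low modes after Grimme, 1 M) above the minimum at the reactant end of the path in the gas phase comes to 5.9 kcal/mol at B3LYP-D3(BJ)/def2-SVP, 5.1 kcal/mol at B3LYP-D3(BJ)/6-31G(d), 6.1 kcal/mol at M06-2X/6-31G(d), 5.1 kcal/mol at ωB97X-D/6-311+G(d,p) and 6.6 kcal/mol at M06-2X/def2-TZVP. What does a continuum medium do to the barrier? For the polar case, going from the gas phase to the SMD (solvation model based on density) continuum model of acetonitrile at B3LYP-D3(BJ)/def2-SVP, in electronic energy, raises the barrier, counted from the reactant at its lowest located minimum, by 1.5 kcal/mol. For the second solvent, going from the gas phase to the SMD (solvation model based on density) continuum model of toluene at B3LYP-D3(BJ)/def2-SVP, in electronic energy, moves the barrier, counted from the reactant at its lowest located minimum, by 0.8 kcal/mol: the two values count as about the same. Where does the step end? The computed profile closes with a reaction energy that comes to -50.8 kcal/mol in free energy (low modes after Grimme, 1 M) between the minima at the two ends of the path at M06-2X/def2-TZVP//B3LYP-D3(BJ)/def2-SVP in the gas phase.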